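Study notes, one step: `C(=C\C(NCc1ccc(c(c1)OC)O)=O)/[c:4]1ccc[c:7]([cH:2]1)OC.[CH3:9]>>c1(cc(c(cc1)O)OC)CNC(/C=C/[C:4]1C=CC=[C:7](OC)[C@H:2]1[CH3:9])=O`.

The forecaster thought first of the radical: small, reactive and nearly neutral in polarity. It expected an early transition state from that. As drawn, the step is an addition of a small carbon radical to a carbon of a six-membered aromatic ring.

Reading the drawing: C2 is the ring carbon between C4 and C7. C4 carries the alkenyl amide chain, C7 carries the methoxy group, and C9 is the carbon of the methyl radical. In the product as drawn, C2 is bonded to C9 and to one hydrogen, and C4-C2 and C7-C2 are single bonds.

The forecaster reasoned from addition to a plain benzene ring as its reference, for both the barrier and the forming bond. It expected C9 to stand far from C2 at the saddle. C2 should have only begun to pyramidalise there. The forecaster argued that attack at C2 would put unpaired spin on C4, on C7 and on the carbon para to C2. It expected spin at C4 to spread into the alkene and on toward the carbonyl group, which should give substantial extra stabilisation. Spin at C7 should gain a little from the oxygen lone pair. Both effects should bring the barrier under the benzene reference and make the transition state slightly earlier. The forecaster judged the two substituents beside C2 a small penalty. It thought a perpendicular approach to the ring would keep that cost small. Long-range attraction between the radical and the large molecule might trim the barrier slightly further. The forecaster concluded with one value for the barrier and one for the forming bond.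

Gas-phase electronic energy is meant, counted from the separated molecules. The origin of energies and geometries is a neural network potential, OrbMol v2.

The calculation arrives at a barrier of 6.0 kcal/mol. The blind guess of 6.5 kcal/mol for the barrier lies 0.5 kcal/mol over the calculated value. The path was traced from a single initial conformer.

For the two sides as a whole, the energy balance is a reaction energy of -23.8 kcal/mol between the separated, relaxed molecules of the two sides.

Now the ring bonds on either side of C2. The optimised structures give C4-C2 measuring 1.39 Å at the reactant end of the path and a C7-C2 distance of 1.39 Å at the start of the path. Beside these stand a C4-C2 distance of 1.41 Å in the transition structure and a C7-C2 distance of 1.41 Å at the saddle. Then come a C4-C2 distance of 1.51 Å at the end of the path and a C7-C2 distance of 1.50 Å in the path's last minimum.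

Now the new bond. The calculation gives C2-C9 at 1.55 Å at the product end of the path and a C2-C9 distance of 2.25 Å in the transition structure. The guess of 2.31 Å for C2-C9 is 0.06 Å longer than the calculated value. The potential was fitted to ωB97M-V/def2-TZVPD. The energy of the separated reactants was raised by four tenths of a kcal/mol, to agree with DFT on similar steps.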